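`FC(F)(F)c1ccc([C@@H:1]([CH:6]=[CH2:9])[S:4][C:7]#[N:3])cc1`

On the reactant side, the benzylic carbon C1 carries three groups besides its hydrogen: an aryl ring with a trifluoromethyl group at the opposite ring position, the alkene unit of C6 and C9, and the sulfur S4. C9 is the terminal methylene end of that alkene. S4 bears the cyano group, in which C7 is joined to N3 by a triple bond. The reaction as drawn is `FC(F)(F)c1ccc([C@@H:1]([CH:6]=[CH2:9])[S:4][C:7]#[N:3])cc1>>FC(F)(F)c1ccc(/[CH:1]=[CH:6]\[CH2:9][N:3]=[C:7]=[S:4])cc1`.

As drawn, from left to right, this step is a [3,3]-sigmatropic rearrangement of an allylic cyanate or thiocyanate to an isocyanate or isothiocyanate.

As drawn, N3-C9 forms and S4-C1 breaks. C1-C6 rises to a double bond, C6-C9 drops to a single bond, C7-N3 drops to a double bond, and C7-S4 rises to a double bond.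

The forecaster pictured these reacting atoms as one cyclic array. It expected a single continuous motion through one saddle point with no intermediate. The forecaster reasoned that the aryl ring would make the breaking bond benzylic and would conjugate the new C1-C6 double bond, so it expected a downhill step. It thought that the ring should also stabilise the partial positive charge on the allylic fragment as the sulfur-carbon bond lengthened. The trifluoromethyl group was thought to blunt that stabilisation somewhat, but the forecaster judged that the barrier should still stay below that of a plain alkyl allylic thiocyanate. The forecaster judged S4-C1 to be a long, weak bond. It expected the loosening of S4-C1 to run ahead of the closure of N3-C9 since the nitrogen end would have to bend. The forecaster reasoned that a product lying below the reactant should mean an early transition state.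

What follows is electronic energy at B3LYP-D3(BJ)/def2-SVP in the gas phase, with each barrier counted from the minimum at the reactant end of the path, wherever nothing else is named. In the same way, by bond order is meant the Wiberg bond order in the IAO basis.

The bonds to watch are N3-C9 and S4-C1: 49% into the stretch of the path in which the bonds change, the electronic energy at B3LYP-D3(BJ)/def2-SVP in the gas phase stands at 15.2 kcal/mol above the minimum at the reactant end of the path; N3-C9 is 2.31 Å long (bond order 0.21), S4-C1 is 2.63 Å long (0.32).

Where does the transition state lie? The transition state is reached at 54% of the stretch of the path in which the bonds change. The blind forecast that the transition state would be early does not hold: early or late is judged here by the bond orders: on average the two forming and breaking bonds have come 47% of their way at the transition state (early under 40%, late over 60%), which makes it central; the place on the way, in per cent of the stretch, is a second measure.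

The climb to that saddle point comes out as a barrier of 25.7 kcal/mol above the minimum at the reactant end of the path, in electronic energy at ωB97M-V/def2-TZVP//B3LYP-D3(BJ)/def2-SVP in the gas phase and as a barrier of 15.3 kcal/mol above the minimum at the reactant end of the path, in electronic energy at B3LYP-D3(BJ)/def2-SVP in the gas phase. The blind forecast of 24.0 kcal/mol for the barrier in electronic energy above the minimum at the reactant end of the path at B3LYP-D3(BJ)/def2-SVP in the gas phase turned out 8.7 kcal/mol too high.

Do N3-C9 and S4-C1 change together or one after the other? The blind forecast that S4-C1 would change before N3-C9 along the path holds: along the path N3-C9 lags behind S4-C1. In the calculation, S4-C1 reaches half of its change at 37% of the stretch of the path in which the bonds change, and N3-C9 reaches half of its change at 70% of that stretch.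

As for the shape of the whole profile, the blind forecast that the path would run in one stage holds: the path has a single stage.

Returning to N3-C9 and S4-C1 on the descent: 99% into the stretch of the path in which the bonds change, the electronic energy at B3LYP-D3(BJ)/def2-SVP in the gas phase stands at 2.7 kcal/mol below the minimum at the reactant end of the path; N3-C9 is 1.51 Å long (bond order 0.90), S4-C1 is 3.07 Å long (0.02).

The path goes on beyond the point at 99% of that stretch: the energy there is still 12.4 kcal/mol above the minimum at the product end of the path. The calculation gives a -15.1 kcal/mol reaction energy between the minima at the two ends of the path, in electronic energy at B3LYP-D3(BJ)/def2-SVP in the gas phase. With the geometries unchanged, a better level, ωB97M-V/def2-TZVP, gives this step a reaction energy of -6.4 kcal/mol.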